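`CC(C)C[S@:2]([CH2:4][CH:8]=[CH2:7])=[O:9]`

Which groups sit on the reacting atoms? Sulfur S2 carries the oxygen O9, an isobutyl group and an allyl chain. That chain is bound to sulfur through its methylene carbon C4, with C8 as its middle carbon and C7 as its terminal methylene. The reaction as drawn is `CC(C)C[S@:2]([CH2:4][CH:8]=[CH2:7])=[O:9]>>CC(C)C[S:2][O:9][CH2:7][CH:8]=[CH2:4]`.

As drawn, from left to right, this step is a [2,3]-sigmatropic rearrangement of an allylic sulfoxide or selenoxide (the Mislow-Evans type).

What is each molecule? The reactant is a sulfoxide, drawn with a defined configuration at sulfur, and S2 is doubly bonded to O9. The product is an open chain with no stereo mark at sulfur, in which S2 is singly bonded to O9 and O9 is bonded to the allyl carbon C7.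

Which sigma bonds change? C7-O9 is the new bond, and C4-S2 is lost.

What happens to the double bonds? C7-C8 drops to a single bond, C8-C4 rises to a double bond, and S2-O9 drops to a single bond. C4 is the terminal methylene of the product.

Each reaction energy is taken between the reactant and the product, each at its lowest located minimum; one set of geometries, optimised at B3LYP-D3(BJ)/def2-SVP, serves both levels; electronic energies in the gas phase are used throughout.

From B3LYP-D3(BJ)/def2-SVP to B3LYP-D3(BJ)/def2-TZVP this step's reaction energy goes from -9.8 kcal/mol to 2.3 kcal/mol; the shift is +12.1 kcal/mol; so the reaction energy changes sign with the level.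

Over 139 counted steps of this class, the median shift is +11.6 kcal/mol, with eight of ten between +6.5 kcal/mol and +13.0 kcal/mol; this step is among those counted and lies inside that span.

For a further step in this class, the class's rule gives its reaction energy at B3LYP-D3(BJ)/def2-TZVP as the one at B3LYP-D3(BJ)/def2-SVP plus 11.6 kcal/mol, give or take 5.1 kcal/mol, as far as that span reaches from the median; such a margin covers the move from one level to the other and says nothing of the error left at the second.

Worked on this step, -9.8 kcal/mol plus 11.6 kcal/mol makes 1.8 kcal/mol; the calculation at B3LYP-D3(BJ)/def2-TZVP has 2.3 kcal/mol, 0.5 kcal/mol away, inside the margin.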